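`F[C:7]([CH:4]=[CH2:3])=[CH2:1].Fc1ccc(C[CH:5]=[O:9])cc1`

Student: When the fluoro group on C7 of this diene is replaced by a bromo group, what happens to the barrier of the ring closure with the aldehyde?

Tutor: Let us begin with what the drawing tells us. The fluoro member is `F[C:7]([CH:4]=[CH2:3])=[CH2:1].Fc1ccc(C[CH:5]=[O:9])cc1>>Fc1ccc(C[C@@H:5]2[CH2:3][CH:4]=[C:7](F)[CH2:1][O:9]2)cc1`. The bromo member keeps the same aldehyde and carries bromine in place of fluorine, as in `[CH2:3]=[CH:4][C:7](=[CH2:1])Br`. The halogen sits on C7, an inner carbon of the diene. C7 forms no new bond itself, yet it is joined directly to C1, and C1 is one end of a forming bond. Two bonds form: C3-C5, from one diene end to the carbonyl carbon, and C1-O9, from the other diene end to the carbonyl oxygen. C4-C7 rises to a double bond, and C1-C7, C3-C4 and C5-O9 drop to single bonds. The new ring holds six atoms, C7 among them.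

From the structures the forecaster reasoned that fluorine would pull density out of the diene and weaken C3 as a nucleophile. Bromine was expected to withdraw less and to leave the diene readier to donate. Its polarizability was thought to offer further help at the transition state. The forecaster concluded that the bromo member would have the lower barrier and guessed a size for the gap.

Unless something else is named, barriers are counted from the separated molecules and given in electronic energy, in the gas phase, at ωB97M-V/def2-TZVP//B3LYP-D3(BJ)/def2-SVP. The blind forecast that the bromo member would have the lower barrier holds: the barrier in electronic energy above the separated molecules at ωB97M-V/def2-TZVP//B3LYP-D3(BJ)/def2-SVP in the gas phase for the bromo member, 25.8 kcal/mol, is lower than that for the fluoro member, 28.2 kcal/mol. As for the size of the gap, the blind forecast of 1.5 kcal/mol for the gap by which the bromo member would lie below the other, both barriers taken in electronic energy above the separated molecules at ωB97M-V/def2-TZVP//B3LYP-D3(BJ)/def2-SVP in the gas phase, came out 0.9 kcal/mol too small, which counts as a hit. In the calculation, the barrier in electronic energy above the separated molecules at ωB97M-V/def2-TZVP//B3LYP-D3(BJ)/def2-SVP in the gas phase of the fluoro member lies 2.4 kcal/mol above that of the bromo member. For the method that supplied the geometries, the barrier in electronic energy above the separated molecules at B3LYP-D3(BJ)/def2-SVP in the gas phase for the bromo member, 19.5 kcal/mol, is lower than that for the fluoro member, 21.8 kcal/mol.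

Next we look at each member's transition state. The bond orders are of Wiberg's kind, in the IAO basis and the charges are IAO charges, at B3LYP-D3(BJ)/def2-SVP. The halogen stands beside C1, and our question starts with C1-O9, the bond closing at that carbon. The two members are about the same in the C1-O9 distance, the charge on C3, the charge on C5 and the charge on O9, all at the transition state. The bond at the diene's other end is C3-C5. The optimised structures show C3-C5 measuring 2.06 Å at the transition state of the bromo member, against C3-C5 measuring 2.03 Å at the transition state of the fluoro member. The transition state is central in both members.

Where does the step end? On the product side, the reaction energy in electronic energy between the separate, relaxed molecules of the two sides at ωB97M-V/def2-TZVP//B3LYP-D3(BJ)/def2-SVP in the gas phase for the fluoro member, -26.8 kcal/mol, is higher than that for the bromo member, -29.4 kcal/mol.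

Now back to C1, the neighbour of C7. The charge on C1 at the transition state of the bromo member, -0.13 e, is more positive than that at the transition state of the fluoro member, -0.17 e. Does this charge go along with the barrier in the pair?

In this pair the lower barrier in electronic energy above the separated molecules at ωB97M-V/def2-TZVP//B3LYP-D3(BJ)/def2-SVP in the gas phase goes with the less negative charge on C1 at the transition state.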